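Two bonds change in the reaction `c1nc(Br)ccc1N1CCC[N:9](CC1)CCCc1ccccc1.C[CH2:3][Br:7]>>C[CH2:3][N@@+:9]1(CCCc2ccccc2)CCCN(c2ccc(Br)nc2)CC1.[Br-:7]`: N9-C3 forms and C3-Br7 breaks. As drawn, the step is a displacement of halide from an alkyl halide by a tertiary amine. The substrate holds a seven-membered ring with two nitrogen atoms. One of these carries a pyridine ring with a bromine atom on it, and that bromine is drawn unchanged on both sides. The other nitrogen is N9, which bears a three-carbon chain ending in a phenyl ring. N9 has three carbon neighbours in the substrate: the chain and two ring carbons. In the product N9 has four carbon neighbours and a formal positive charge, and Br7 appears as bromide with a formal negative charge. C3 is a methylene carbon: besides Br7 it carries two hydrogens and a methyl group, and all three are drawn on both sides.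

Three questions are open. How long are the two changing bonds at the transition state? What angle do N9, C3 and Br7 make there? Which partner gives up electrons?

The bromoethane has C3-Br7 of length 1.96 Å at the path's reactant end. The calculation places N9-C3 at 2.03 Å and C3-Br7 at 2.52 Å at the saddle point. The three reacting atoms stand with N9-C3-Br7 at 159° at the saddle. For comparison, the cation has N9-C3 measuring 1.51 Å in the path's last minimum.

Lengths alone leave open how much bonding each of the two changing bonds retains or has acquired. In what comes next, Wiberg bond orders and charges were computed with GFN2-xTB. The saddle point carries an N9-C3 bond order of 0.32 at the transition state and a C3-Br7 bond order of 0.55. And the electrons? The substrate has given up charge at the transition state, and the bromoethane has taken up charge at the transition state.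

What remains is the energy: how high is the step? Here, numbers mean gas-phase electronic energy, counted from the separate molecules, unless noted. The neural network potential OrbMol v2 supplied both geometries and energies. For this displacement the calculation arrives at a barrier of 25.3 kcal/mol. The barrier rests on one starting conformer. The potential approximates ωB97M-V in def2-TZVPD.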